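Faced with `C[C:5]([CH:1]=[CH2:6])=[CH2:4].C/[N:9]=[CH:3]/c1ccncc1>>C[C:5]1=[CH:1][CH2:6][C@H:3](c2ccncc2)[N:9](C)[CH2:4]1`, the forecaster reasoned that a plain neutral imine would be a weak partner for a diene.

The step drawn here, read from left to right, is a hetero-Diels-Alder reaction of a diene with a heterodienophile. Partner A is `[CH2:6]=[CH:1][C:5](=[CH2:4])C`, which bears C1, C4, C5 and C6, and partner B is `C/[N:9]=[CH:3]/c1ccncc1`, which bears C3 and N9.

What must change can be read from the drawing. C6 has to bond to C3 and C4 has to bond to N9, so a ring of six atoms closes. That ring carries a methyl group on C5, a methyl group on N9 and a pyridine ring on C3. C1-C5 rises to a double bond, while C6-C1, C5-C4 and C3-N9 each drop to a single bond.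

How hard should this be? The forecaster argued that the pyridine ring on C3 would pull electron density and make the imine carbon somewhat more electrophilic. It reasoned that the methyl group on N9 would push density back and keep the nitrogen a poor acceptor. The methyl group on C5 should enrich the diene mildly. The forecaster assumed that uniting two molecules would carry its full entropic cost. It concluded that all of this would point to one definite figure for the free-energy barrier.

Which bond should be the more advanced one? The forecaster reasoned that the electrophilic carbon C3 would be the place where C6 engages first. It expected C6-C3 to be the more advanced bond at the transition state. It thought that C4-N9 would lag well behind, since a nitrogen with a lone pair and a methyl group should be reluctant.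

What overall look should the transition state have? The forecaster pictured a diene only partly flattened toward the ring. It expected neither bond to be close to its final length. The forecaster judged that one fairly advanced bond would still make the whole geometry central.

Now to the calculation, and to the distances across the two new links. For scale, the product has a C6-C3 distance of 1.54 Å at the product end of the path and a C4-N9 distance of 1.46 Å. The saddle point shows a C6-C3 distance of 2.65 Å at the transition state. The forecast of 2.15 Å for C6-C3 was 0.50 Å too short. Across the other new link, the optimised structure has a C4-N9 distance of 1.85 Å. The forecast of 2.45 Å for C4-N9 was 0.60 Å too long.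

How far has each bond come in its electrons? Charges are IAO charges and bond orders are Wiberg bond orders in the IAO basis, at B3LYP-D3(BJ)/def2-SVP. In those terms the saddle point carries C6-C3 with a bond order of 0.20 at the transition state and C4-N9 with a bond order of 0.54. The framework of partner A shows C1-C5 with a bond order of 1.31, C6-C1 with a bond order of 1.63 and C5-C4 with a bond order of 1.33. Partner B keeps C3-N9 with a bond order of 1.51. Expressed as progress, C6-C3 stands at 20% of its change in bond order, and C4-N9 stands at 54% of its change in bond order. C4-N9 is further along than C6-C3 at the transition state, and along the path C4-N9 changes before C6-C3. The blind forecast that C6-C3 would be the more advanced bond does not hold. The path runs in one stage, and the two forming bonds have made 37% of their change in bond order on average at the transition state. The blind forecast that the transition state would be central does not hold: the saddle point is early.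

Which pair of frontier orbitals faces each other across the closer gap? Partner A has the HOMO of partner A at -6.4 eV at B3LYP-D3(BJ)/def2-SVP, and partner B has the LUMO of partner B at -1.8 eV at B3LYP-D3(BJ)/def2-SVP. The gap from the HOMO of partner B to the LUMO of partner A at B3LYP-D3(BJ)/def2-SVP, 6.3 eV, is larger than the gap from the HOMO of partner A to the LUMO of partner B at B3LYP-D3(BJ)/def2-SVP, 4.6 eV. As for the electrons themselves, partner A has given up 0.03 e of charge at the transition state, and partner B has taken up 0.03 e of charge at the transition state.

What does the encounter cost the two partners? Here the level is ωB97M-V/def2-TZVP//B3LYP-D3(BJ)/def2-SVP in the gas phase, energies are told in free energy (harmonic, 1 atm) and a barrier is measured from the separated molecules, save where something else is named. Among the component energies, the electronic distortion energy of partner A at B3LYP-D3(BJ)/def2-SVP in the gas phase, 19.7 kcal/mol, is larger than that of partner B, 5.9 kcal/mol. Against that stands an electronic interaction energy of -9.1 kcal/mol between the two distorted partners at the transition state at B3LYP-D3(BJ)/def2-SVP in the gas phase. The climb first appears as a 16.4 kcal/mol barrier at B3LYP-D3(BJ)/def2-SVP in the gas phase, in electronic energy, above the separated molecules. The whole step comes to a reaction energy of -14.6 kcal/mol at ωB97M-V/def2-TZVP//B3LYP-D3(BJ)/def2-SVP in the gas phase, in free energy (harmonic, 1 atm), between the separate, relaxed molecules of the two sides.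

How high, finally, is the barrier? Keeping the structures of the saddle point and of the minima on both sides as B3LYP-D3(BJ)/def2-SVP gave them, the barrier in free energy (harmonic, 1 atm) above the separated molecules in the gas phase is 31.5 kcal/mol at B3LYP-D3(BJ)/def2-SVP, 37.3 kcal/mol at M06-2X/def2-TZVP, 29.3 kcal/mol at PBE0-D3(BJ)/def2-SVP, 37.2 kcal/mol at ωB97X-D/6-311+G(d,p) and 39.0 kcal/mol at ωB97M-V/def2-TZVP. The blind forecast of 33.0 kcal/mol for the barrier in free energy (harmonic, 1 atm) above the separated molecules at ωB97M-V/def2-TZVP//B3LYP-D3(BJ)/def2-SVP in the gas phase was 6.0 kcal/mol too low.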